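What has to be known before anything can be said about this rearrangement? At the reactant end of the path the molecule is `C[C:4](=O)[CH2:7][C:2](C)=[C:6]=O`, and every bond stands as drawn. C7 is a methylene carbon that carries the acetyl carbon C4 on one side and C2 on the other. C2 bears a methyl group and is doubly bonded to C6, the carbon of the ketene end, which in turn carries an oxygen.

The product is `C[C:4](=O)[C:2]1(C)[C:6](=O)[CH2:7]1`. Here C2, C6 and C7 make up a ring of three carbons, C6 is a ring ketone carbon, and the acetyl group now sits on C2. Reading one structure against the other gives the list of changes. C7-C6 forms. C4-C2 forms. C7-C4 breaks. C2-C6 drops to a single bond. The acetyl group therefore moves from C7 to its neighbour C2, and C7 closes onto C6 in the same step. The four reacting atoms, C2, C4, C6 and C7, form a ring of four at the transition state.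

The drawing leaves several things open. Where do the atoms stand when the changes start, and what is the energy there? Do the two new bonds change together or one after the other? Does the old bond give way along with them? Where does the transition state lie, and how high is it?

Two conventions are needed before any number can be read. For the bonds, by bond order is meant the Wiberg bond order in the IAO basis. For the energies, barriers are counted from the minimum at the reactant end of the path; unless something else is named they are given in electronic energy, in the gas phase, at B3LYP-D3(BJ)/def2-SVP.

The place to look now is the start of the stretch, at the two open contacts and the acetyl bond that is still in place: at 1% of the stretch of the path in which the bonds change the electronic energy at B3LYP-D3(BJ)/def2-SVP in the gas phase is 26.3 kcal/mol above the minimum at the reactant end of the path, with C7-C6 at 2.13 Å (bond order 0.11), C4-C2 at 2.12 Å (0.11), C7-C4 at 1.48 Å (0.97).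

The next thing a sceptic wants is the sequence of the two bonds that form. In the calculation, along the path C7-C6 and C4-C2 change together. Their midpoints can be stated one by one: C7-C6 reaches half of its change at 47% of the stretch of the path in which the bonds change, and C4-C2 reaches half of its change at 47% of that stretch.

And the bond that has to go? Here along the path C4-C2 changes before C7-C4, and C7-C4 reaches half of its change at 67% of the stretch of the path in which the bonds change.

Is there a pause anywhere on the way? The computed path says that along the path the bonds change in one stage.

Where is the top? On this path the transition state comes at 55% of the stretch of the path in which the bonds change, and judged by how far the bond changes have come, the transition state is central.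

How high is it? The saddle point stands for a barrier in electronic energy above the minimum at the reactant end of the path at B3LYP-D3(BJ)/def2-SVP in the gas phase that comes to 69.7 kcal/mol. Does a second functional on the same geometry move the figure? It returns a barrier in electronic energy above the minimum at the reactant end of the path at ωB97M-V/def2-TZVP//B3LYP-D3(BJ)/def2-SVP in the gas phase that comes to 69.4 kcal/mol.

What remains is the far end of the stretch. The things to check there are the ring bond from C7, the bond that holds the acetyl group on C2, and the distance the acetyl carbon has put between itself and C7: at 99% of the stretch of the path in which the bonds change the electronic energy at B3LYP-D3(BJ)/def2-SVP in the gas phase is 42.5 kcal/mol above the minimum at the reactant end of the path, with C7-C6 at 1.45 Å (bond order 0.99), C4-C2 at 1.51 Å (0.95), C7-C4 at 2.13 Å (0.13).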